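The forecaster saw only the structures, the bonds that change, the level, the medium and what was asked. It saw no number of the calculation. I begin with the same drawing: `C1N(CC[C@@H]1[N:1](CCC[CH2:4][Br:9])Cc1cc(ccc1)C(F)(F)F)C(c1cc(c(-n2cc(nc2)C)cc1)OC)=O>>n1(cc(nc1)C)-c1ccc(cc1OC)C(=O)N1C[C@@H]([N+:1]2(Cc3cc(C(F)(F)F)ccc3)[CH2:4]CCC2)CC1.[Br-:9]`. N1 carries three carbon groups: a ring carbon, a benzylic carbon on the aryl ring with the trifluoromethyl group, and the four-carbon chain that ends in C4. C4 carries Br9. In the product, N1 is bonded to C4 and bears a positive charge, and Br9 stands alone as bromide. N1-C4 forms. C4-Br9 breaks. The new ring in the product is five-membered. That is my reading of the drawing, and I commit to it.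

The step is a displacement of bromide by an amine of the same chain, which closes a ring.

Now the forecast. The forecaster reasoned that separating a cation from an anion would be costly in the gas phase. It reasoned that this would push the transition state late. The forecaster thought that the carbon-bromine bond would have to stretch hard before the new bond repaid the charge separation. Bromide should be a good leaving group, and the amine should be a fairly strong nucleophile. The forecaster thought that the benzylic group and the ring bearing the amide would weaken that nucleophile a little. The primary carbon C4 should help. The forecaster argued that the tether would bend the nitrogen-carbon-bromine angle below straight, at some cost. It expected the large polarisable molecule to stabilise an ion-pair-like transition state. The forecaster concluded with one figure for the barrier. It expected the forming nitrogen-carbon bond to be not far above its final length.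

I turn to the numbers. The coordinates and energies stem from OrbMol v2, which is a neural network potential. Barriers count from the reactant-side minimum, in gas-phase electronic energy.

How high is the step? The calculation finds a 28.3 kcal/mol barrier. The blind guess of 22.0 kcal/mol for the barrier turned out 6.3 kcal/mol too low. Beside it I note an 8.9 kcal/mol reaction energy from the first minimum to the last, with the products still together as an ion pair. The path began from one starting conformer.

Now the two bonds, one at a time. Wiberg bond orders are those of GFN2-xTB.

I take the breaking bond. I write down a C4-Br9 bond order of 0.53 in the transition structure. For its length I have C4-Br9 measuring 1.95 Å at the start of the path and C4-Br9 measuring 2.54 Å at the saddle point. The guess of 2.50 Å for C4-Br9 turned out 0.04 Å too short.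

I take the forming bond. I write down an N1-C4 bond order of 0.35. For its length I have N1-C4 of length 1.53 Å at the product end of the path and N1-C4 measuring 2.00 Å at the saddle point. The forecast of 2.05 Å for N1-C4 proved 0.05 Å too long. The potential imitates ωB97M-V/def2-TZVPD. The uphill reaction energy belongs to the gas phase. A polar solvent stabilises the ammonium and bromide ions, and there such a ring closure runs downhill.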